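`[CH:3]#[N+:9][NH-:8].C[Si](C)(C)[C:2](C)=[CH2:7]`

One group is changed and nothing else: the carbon C2 of the alkene carries a trimethylsilyl group in `C=C(C)[Si](C)(C)C` and a methyl group in `C=C(C)C`. The partner `C#[N+][NH-]` is the same in both. What does the drawn reaction ask of these molecules? For the trimethylsilyl member it is `[CH:3]#[N+:9][NH-:8].C[Si](C)(C)[C:2](C)=[CH2:7]>>C[Si](C)(C)[C@@:2]1(C)[CH:3]=[N:9][NH:8][CH2:7]1`. Two bonds form, C3-C2 and N8-C7, and the product is a ring of five atoms. The varied group stands on C2 itself, an atom that gains a bond.

What has to be known? How high is each barrier? Does the bond at C2 keep its length at the saddle point, and what happens to the bond at the other end of the alkene? Where does each step end?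

An energy needs its convention, and here barriers are counted from the separated molecules; unless something else is named they are given in electronic energy, in the gas phase, at ωB97M-V/def2-TZVP//B3LYP-D3(BJ)/def2-SVP. With that settled, the calculation finds that going from the methyl member to the trimethylsilyl member lowers the barrier in electronic energy above the separated molecules at ωB97M-V/def2-TZVP//B3LYP-D3(BJ)/def2-SVP in the gas phase by 4.1 kcal/mol, from 11.8 kcal/mol to 7.7 kcal/mol.

Now the two transition states, in each of which the reacting atoms form a ring of five. The group stands on C2. The bond to ask about at once is C3-C2. In the optimised structures, C3-C2 at the transition state of the trimethylsilyl member, 2.34 Å, is longer than that bond at the transition state of the methyl member, 2.29 Å. Then comes the bond at the unsubstituted methylene end, where N8-C7 at the transition state of the methyl member, 2.41 Å, is longer than that bond at the transition state of the trimethylsilyl member, 2.37 Å.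

A length alone does not tell how far a bond has changed, and for that a measure is needed: the bond orders are of Wiberg's kind, in the IAO basis, at B3LYP-D3(BJ)/def2-SVP. By this measure, at the transition state of the trimethylsilyl member, C3-C2 and N8-C7 are about equally far along. How do the members stand side by side? The computed bond orders say that the two members are about the same in the mean share of their change in bond order that the two forming bonds have made and the synchronicity, all at the transition state. As to the place of the saddle point on the path, the transition state is early in both members.

Where does each step end? At the product side, the reaction energy in electronic energy between the separate, relaxed molecules of the two sides at ωB97M-V/def2-TZVP//B3LYP-D3(BJ)/def2-SVP in the gas phase for the methyl member, -65.6 kcal/mol, is higher than that for the trimethylsilyl member, -66.8 kcal/mol.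

One question remains for a sceptic: what do the barriers look like at the level of the geometries themselves? There the barrier in electronic energy above the separated molecules at B3LYP-D3(BJ)/def2-SVP in the gas phase for the methyl member, 8.5 kcal/mol, is higher than that for the trimethylsilyl member, 4.2 kcal/mol.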